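How high is the saddle point between these reactants and their product? A sceptic wants the structures on the table before any energy can mean something. The step as drawn:

`C([C@@]1([C@@H](C1)CO)CO)n1cc(c(=O)[nH]c1=O)[C:2]#[CH:5].C1C([N:3]=[N+:4]=[N-:6])CCCC1>>C1CCC(CC1)[n:3]1[n:4][n:6][c:2]([cH:5]1)-c1cn(c([nH]c1=O)=O)C[C@]1(CO)[C@@H](C1)CO`

This is a cycloaddition of an azide to a terminal alkyne that gives the 1,4-triazole.

What has to be known about the atoms? In the substrate, C2 and C5 are the two alkyne carbons, joined by a triple bond. C5 carries a hydrogen. C2 carries a six-membered ring with two carbonyl groups, and a nitrogen of that ring holds a methylene group linked to a three-membered carbon ring with two hydroxymethyl groups. In the cyclohexyl azide, N3 carries the cyclohexyl ring, N4 is the central nitrogen with the formal positive charge, and N6 is the terminal nitrogen with the formal negative charge. C5-N3 forms and C2-N6 forms, and no bond is drawn as breaking. In the product, both alkyne carbons and all three nitrogens belong to one new ring.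

What remains open? At the transition state, are the two new bonds equally long? How much bonding do they carry, and what is left of the multiple bonds inside the partners? Behind energies and structures stands the neural network potential OrbMol v2. The potential was fitted to ωB97M-V with def2-TZVPD. Geometries and energies both include a correction from a small network trained on like steps at the potential's target DFT level.

The distances come first. C2-N6 in the transition structure, 2.22 Å, is longer than C5-N3, 2.13 Å. As a yardstick, the computation yields C5-N3 measuring 1.35 Å at the product end of the path, and C2-N6 measuring 1.36 Å at the path's product end.

A length is one measure and a bond order is another. Here, the charges and the Wiberg bond orders are those of GFN2-xTB. The saddle point has a bond order of 0.24 for C5-N3 in the transition structure and a bond order of 0.23 for C2-N6. The drawn triple bond C5-C2 and the drawn double bonds N3-N4 and N4-N6 need the same check. The computed structure shows a bond order of 2.54 for C5-C2, a bond order of 1.52 for N3-N4 and a bond order of 2.05 for N4-N6.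

Only now does the opening question get its answer, and a sceptic asks what stands behind the figure.

For the energies, gas-phase electronic energy is meant, measured from the separated molecules.

How high, then, is the saddle point? The calculation shows a barrier that comes to 15.4 kcal/mol. The barrier belongs to one initial conformer.

And where do the products lie? The balance of the step is a -81.5 kcal/mol reaction energy, between the isolated, relaxed molecules of the two sides.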